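Straight off the drawing, `C[c:7]1nc[cH:6][n:5][n:3]1.c1csc([C:9]#[CH:4])c1>>C[c:7]1nc[cH:6][cH:4][c:9]1-c1cccs1.[N:5]#[N:3]`: C7 carries a methyl group and C6 a hydrogen, while on the alkyne C9 carries the thiophene ring, joined through the ring carbon next to sulfur, and C4 a hydrogen. As drawn, from left to right, this step is a Diels-Alder reaction of a triazine or pyridazine with an alkyne in which dinitrogen leaves in the same kinetic step. From the saddle point the path followed at this level leads down to the aromatic ring and dinitrogen and passes the bicyclic adduct's geometry without stopping at a minimum.

Note to self on the ring: six atoms, three of them nitrogen, with C7 and C6 as opposite ring atoms. C7 has N3 and an unlabelled ring nitrogen as neighbours; C6 has N5 and an unlabelled ring carbon bearing hydrogen. N3 and N5 are bonded to each other. Two new carbon-carbon bonds form: C7-C9 and C6-C4. Two ring bonds break: C7-N3 and N5-C6. N3-N5 rises to the triple bond of dinitrogen, and C9-C4 drops from a triple bond to a ring bond. New in the product is a six-membered ring with one nitrogen: C7 bears the methyl group and is bonded to C9, which bears the thiophene ring, and C6 and C4 are bonded to each other, each bearing a hydrogen.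

B3LYP-D3(BJ)/def2-SVP, gas phase, for energies, geometries and harmonic frequencies alike; in this class two molecules meet at the saddle point, and both barriers count from the separated molecules. The energy that vibrations keep at absolute zero, the zero-point energy, differs between starting point and saddle point: that difference is added to the electronic barrier. For this step the calculation gives 18.6 kcal/mol in electronic energy and 19.2 kcal/mol with zero-point energy: its correction is +0.6 kcal/mol. 296 steps counted for the class: a median correction of +0.8 kcal/mol, four in five between +0.5 kcal/mol and +1.1 kcal/mol; this step's correction lies inside that range. On a further step of the class add 0.8 kcal/mol to the electronic barrier and keep a margin of 0.3 kcal/mol: that held in at least four of five counted steps. For this step the sum is 19.4 kcal/mol, the computed barrier 19.2 kcal/mol: a gap of 0.2 kcal/mol, inside the margin.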